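`[CH:7]#[N+:1][CH2-:5].C1COC([C:8]#[CH:9])O1`

Study notes on one step, for later use. C8 carries the cyclic acetal, a five-membered ring with two oxygens, and the carbon between those oxygens is bonded straight to C8. C9, the other alkyne carbon, carries one hydrogen and nothing else. On the other molecule, C7 has one hydrogen and a triple bond to N1. N1 carries the formal positive charge, and C5 next to it is a methylene end with the formal negative charge.

The step as drawn: `[CH:7]#[N+:1][CH2-:5].C1COC([C:8]#[CH:9])O1>>C1COC([C:8]2=[CH:9][CH:7]=[N:1][CH2:5]2)O1`. C7-C9 forms and C5-C8 forms. C9-C8 and N1-C7 are each drawn triple on the left and double on the right. The product is a five-membered ring with one nitrogen, and the acetal ring stays attached to it. As drawn, from left to right, this step is a 1,3-dipolar cycloaddition of a nitrile ylide to an alkyne.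

The forecaster reasoned that nitrile ylides were among the most reactive dipoles. It reasoned that the parent dipole was a bent high-energy species with a small frontier gap to a simple alkyne. It expected distortion toward the transition geometry to be cheap because the dipole was already bent. So the forecaster expected a low barrier above the complex. It expected a large energy release because the charge-separated dipole would be quenched and the product would be a cyclic conjugated imine.

Now the height of the climb. What follows is electronic energy at ωB97M-V/def2-TZVP on geometries from B3LYP-D3(BJ)/def2-SVP in the gas phase wherever nothing else is named, with each barrier counted from the complex of the two partners. The calculation finds a barrier in electronic energy above the complex of the two partners at ωB97M-V/def2-TZVP//B3LYP-D3(BJ)/def2-SVP in the gas phase that comes to 10.4 kcal/mol. The blind forecast of 5.0 kcal/mol for the barrier in electronic energy above the complex of the two partners at ωB97M-V/def2-TZVP//B3LYP-D3(BJ)/def2-SVP in the gas phase lies 5.4 kcal/mol under the calculated value.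

That is the bare electronic figure, and the other kinds of energy come one at a time. Next in line is a barrier in electronic energy with zero-point energy above the complex of the two partners at ωB97M-V/def2-TZVP//B3LYP-D3(BJ)/def2-SVP in the gas phase that comes to 10.5 kcal/mol. As a shift, going from electronic energy to electronic energy with zero-point energy at B3LYP-D3(BJ)/def2-SVP in the gas phase moves the barrier, counted from the complex of the two partners, by 0.1 kcal/mol, which counts as about the same. Then comes a barrier in enthalpy above the complex of the two partners at ωB97M-V/def2-TZVP//B3LYP-D3(BJ)/def2-SVP in the gas phase that comes to 9.6 kcal/mol. Here too, going from electronic energy to enthalpy at B3LYP-D3(BJ)/def2-SVP in the gas phase moves the barrier, counted from the complex of the two partners, by 0.8 kcal/mol, which counts as about the same. The free energy stands as a barrier in free energy (harmonic, 1 atm) above the complex of the two partners at ωB97M-V/def2-TZVP//B3LYP-D3(BJ)/def2-SVP in the gas phase that comes to 11.9 kcal/mol. In shift form, going from electronic energy to free energy (harmonic, 1 atm) at B3LYP-D3(BJ)/def2-SVP in the gas phase raises the barrier, counted from the complex of the two partners, by 1.5 kcal/mol. The low-mode treatment brings a barrier in free energy (low modes after Grimme, 1 atm) above the complex of the two partners at ωB97M-V/def2-TZVP//B3LYP-D3(BJ)/def2-SVP in the gas phase that comes to 11.5 kcal/mol. For those low modes, going from electronic energy to free energy (low modes after Grimme, 1 atm) at B3LYP-D3(BJ)/def2-SVP in the gas phase raises the barrier, counted from the complex of the two partners, by 1.1 kcal/mol.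

The standard state fixes the reference concentration at which every species in a free energy is counted, as a pressure for a gas and as a molarity for a dissolved species. The molar state gives a barrier in free energy (harmonic, 1 M) above the complex of the two partners at ωB97M-V/def2-TZVP//B3LYP-D3(BJ)/def2-SVP in the gas phase that comes to 11.9 kcal/mol. With the low modes treated as before, it gives a barrier in free energy (low modes after Grimme, 1 M) above the complex of the two partners at ωB97M-V/def2-TZVP//B3LYP-D3(BJ)/def2-SVP in the gas phase that comes to 11.5 kcal/mol.

Now hold the structures fixed and vary the level. On the geometries optimised at B3LYP-D3(BJ)/def2-SVP, the saddle point's and those of the minima on both sides, the barrier in electronic energy above the complex of the two partners in the gas phase comes to 9.7 kcal/mol at B3LYP-D3(BJ)/def2-SVP, 9.7 kcal/mol at B3LYP-D3(BJ)/def2-TZVP, 9.3 kcal/mol at M06-2X/6-31G(d), 8.1 kcal/mol at PBE0-D3(BJ)/def2-TZVP and 10.4 kcal/mol at ωB97M-V/def2-TZVP. Starting with the functional of the geometry itself, in electronic energy in the gas phase, the change from B3LYP-D3(BJ)/def2-SVP to B3LYP-D3(BJ)/def2-TZVP//B3LYP-D3(BJ)/def2-SVP moves the barrier, counted from the complex of the two partners, by 0.0 kcal/mol, which counts as about the same. Next, in electronic energy in the gas phase, the change from B3LYP-D3(BJ)/def2-SVP to M06-2X/6-31G(d)//B3LYP-D3(BJ)/def2-SVP moves the barrier, counted from the complex of the two partners, by 0.4 kcal/mol, which counts as about the same. Finally, in electronic energy in the gas phase, the change from B3LYP-D3(BJ)/def2-SVP to PBE0-D3(BJ)/def2-TZVP//B3LYP-D3(BJ)/def2-SVP lowers the barrier, counted from the complex of the two partners, by 1.6 kcal/mol.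

Where the step leads is the remaining question. The step has a reaction energy of -90.4 kcal/mol in electronic energy between the minima at the two ends of the path at B3LYP-D3(BJ)/def2-SVP in the gas phase. The path shows a reaction energy of -94.6 kcal/mol in electronic energy between the minima at the two ends of the path at ωB97M-V/def2-TZVP//B3LYP-D3(BJ)/def2-SVP in the gas phase. The blind forecast of -78.0 kcal/mol for the reaction energy in electronic energy between the minima at the two ends of the path at ωB97M-V/def2-TZVP//B3LYP-D3(BJ)/def2-SVP in the gas phase lies 16.6 kcal/mol over the calculated value.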